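Student: Can you take me through this step, starting from the drawn structures?

Tutor: Gladly, and we begin with the drawing itself: `[CH2:6]=[NH+:4][CH2-:8].FC(F)[C:2]1=[CH:7]CCC1>>FC(F)[C@@:2]12CCC[C@@H:7]1[CH2:8][NH:4][CH2:6]2`. The left partner is `[CH2:6]=[NH+:4][CH2-:8]`, a chain of three heavy atoms. Its middle atom, N4, carries one hydrogen and the formal positive charge. On one side of N4 stands C6, a methylene carbon joined to it by a double bond. On the other side stands C8, a methylene carbon with the formal negative charge, joined to N4 by a single bond. The right partner is `FC(F)[C:2]1=[CH:7]CCC1`. Its carbon ring holds five atoms. The double bond of that ring joins C2 and C7. C2 bears the difluoromethyl group and no hydrogen, and C7 bears one hydrogen. The remaining three ring atoms are methylene groups.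

The product is `FC(F)[C@@:2]12CCC[C@@H:7]1[CH2:8][NH:4][CH2:6]2`. There N4 carries one hydrogen and no formal charge, and it still stands between C6 and C8. C2 now has four carbon neighbours: the difluoromethyl carbon, a ring methylene carbon, C7 and C6. The chain C6, N4, C8 is closed onto C2 and C7, so a new ring joins the carbon ring at C2-C7. Two bonds form, C6-C2 and C8-C7. C6-N4 drops to a single bond. C2-C7 drops to a single bond as well. As drawn, from left to right, this step is a 1,3-dipolar cycloaddition of an azomethine ylide to an alkene. The ring that holds the reacting double bond sits under the dipole's middle atom, and the group on that ring's reacting carbon points away from that atom.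

We need two conventions for the path. Throughout, the bond orders are of Wiberg's kind, in the IAO basis and the charges are IAO charges. For the energies, the setting, unless another is named: electronic energy, B3LYP-D3(BJ)/def2-SVP, the gas phase; a barrier is measured from the complex of the two partners.

Now the path itself, as the calculation traces it. Keep your eye on the pairs C6 with C2 and C8 with C7. 25% into the stretch of the path in which the bonds change, the electronic energy at B3LYP-D3(BJ)/def2-SVP in the gas phase stands at 2.8 kcal/mol above the complex of the two partners; C6-C2 is 2.66 Å long (bond order 0.14), C8-C7 is 2.62 Å long (0.17).

Student: Where does the transition state lie?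

Tutor: 33% of the stretch of the path in which the bonds change lies before the transition state.

Student: And how high does it stand?

Tutor: The calculation gives a barrier in electronic energy above the complex of the two partners at B3LYP-D3(BJ)/def2-SVP in the gas phase that comes to 3.1 kcal/mol. Beside it stands a barrier in electronic energy above the complex of the two partners at ωB97M-V/def2-TZVP//B3LYP-D3(BJ)/def2-SVP in the gas phase that comes to 4.2 kcal/mol.

Student: Is that transition state early or late?

Tutor: Early or late is judged here by the bond orders: on average the two forming bonds have come 20% of their way at the transition state (early under 40%, late over 60%), which makes it early; the place on the way, in per cent of the stretch, is a second measure. The path runs in one stage.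

Student: How long are C6-C2 and C8-C7 at a point beyond the transition state?

Tutor: 49% into the stretch of the path in which the bonds change, the electronic energy at B3LYP-D3(BJ)/def2-SVP in the gas phase stands at 0.7 kcal/mol above the complex of the two partners; C6-C2 is 2.37 Å long (bond order 0.37), C8-C7 is 2.30 Å long (0.43). The point at 49% of that stretch is not the path's end: its energy stands 62.5 kcal/mol above the minimum at the product end of the path. Overall, the step shows a reaction energy in electronic energy between the minima at the two ends of the path at B3LYP-D3(BJ)/def2-SVP in the gas phase that comes to -61.8 kcal/mol. With the geometries unchanged, a better level, ωB97M-V/def2-TZVP, gives this step a reaction energy of -70.2 kcal/mol.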